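`FC(F)(F)[C@H:7]([CH2:1][CH:6]=[CH2:8])[C:5](C(F)(F)F)=[CH2:4]`

Take the groups on the reacting carbons, as you can read them from the drawing. C7 carries a trifluoromethyl group and one hydrogen, and its neighbour C5 carries a second trifluoromethyl group. C4 and C8 are methylene ends, C1 is a methylene carbon between C7 and C6, and C6 carries one hydrogen. The step, as drawn, is `FC(F)(F)[C@H:7]([CH2:1][CH:6]=[CH2:8])[C:5](C(F)(F)F)=[CH2:4]>>FC(F)(F)/[CH:7]=[C:5](/C(F)(F)F)[CH2:4][CH2:8][CH:6]=[CH2:1]`.

As drawn, from left to right, this step is a Cope rearrangement.

Which bonds must change? C8-C4 forms and C1-C7 breaks. C6-C1 rises to a double bond and C7-C5 rises to a double bond, while C8-C6 drops to a single bond and C5-C4 drops to a single bond.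

What would you expect from the structures alone? The forecaster reasoned that the breaking and the forming would happen in one event, so the path should run in a single stage through one transition state. The forecaster judged that trading a disubstituted double bond for a trisubstituted one would give a central transition state. The forecaster reasoned that the trifluoromethyl group on C7 would weaken C1-C7 and let it stretch early. It expected C8-C4 to lag, so that C1-C7 would change before C8-C4. The forecaster reasoned that the electron-withdrawing groups would slightly stabilise a loose transition state, and it expected a barrier near that of the parent step.

Now follow the path with me. Unless something else is named, an energy here is an electronic energy at B3LYP-D3(BJ)/def2-SVP in the gas phase and a barrier is counted from the minimum at the reactant end of the path. Charges are IAO charges and bond orders are Wiberg bond orders in the IAO basis.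

Keep your eye on C8-C4 and C1-C7. At 1% of the stretch of the path in which the bonds change, the electronic energy at B3LYP-D3(BJ)/def2-SVP in the gas phase is 8.7 kcal/mol above the minimum at the reactant end of the path, with C8-C4 at 2.56 Å (bond order 0.07), C1-C7 at 1.59 Å (0.92).

Where does the transition state lie? The transition state comes at 49% of the stretch of the path in which the bonds change. The blind forecast that the transition state would be central holds: judged by how far the bond changes have come at the transition state, 52% on average (under 40% early, over 60% late), the transition state is central; the per cent of the stretch says where it lies on the way, which is another measure. The reacting atoms there form a ring of six atoms, a chair.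

How high is that saddle point? The calculation gives a 33.9 kcal/mol barrier at ωB97M-V/def2-TZVP//B3LYP-D3(BJ)/def2-SVP in the gas phase, in electronic energy, above the minimum at the reactant end of the path. On the path itself you have a 28.8 kcal/mol barrier at B3LYP-D3(BJ)/def2-SVP in the gas phase, in electronic energy, above the minimum at the reactant end of the path. The blind forecast of 31.0 kcal/mol for the barrier in electronic energy above the minimum at the reactant end of the path at B3LYP-D3(BJ)/def2-SVP in the gas phase was 2.2 kcal/mol too high.

Do the two bonds change together or one after the other? C8-C4 is half changed at 41% of the stretch of the path in which the bonds change, and C1-C7 is half changed at 55% of that stretch. At the transition state, C1-C7 is less advanced than C8-C4. Concerning the sequence, the blind forecast that C1-C7 would change before C8-C4 along the path has the numbers leaning against it: they put C8-C4 ahead, though not by enough on every measure for a firm call. As for the profile, the forecast that the path would run in one stage holds: the path has a single stage.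

Look once more at C8-C4 and C1-C7. At 98% of the stretch of the path in which the bonds change, the electronic energy at B3LYP-D3(BJ)/def2-SVP in the gas phase is 11.8 kcal/mol above the minimum at the reactant end of the path, with C8-C4 at 1.59 Å (bond order 0.93), C1-C7 at 2.58 Å (0.07). The path goes on beyond the point at 98% of that stretch: the energy there is still 10.1 kcal/mol above the minimum at the product end of the path. The step comes out with a 1.7 kcal/mol reaction energy at B3LYP-D3(BJ)/def2-SVP in the gas phase, in electronic energy, between the minima at the two ends of the path.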